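`C[N:7]1CC(O)[CH2:6]1`

We start with the bonds: C6-H6 breaks and N7-H6 forms, and that is the whole list. On the board the reactant is `C[N:7]1CC(O)[CH2:6]1`, a four-membered ring of one nitrogen and three carbons, with a methyl group on N7 and a hydroxyl group on the carbon across from it. C6 is a ring carbon joined directly to N7, so H6 moves from one atom to its immediate neighbour. What we get is `C[NH+:7]1C[C@H](O)[CH-:6]1`: N7 now carries four substituents and a formal positive charge, C6 keeps a lone pair and a formal negative charge, and the two charged atoms remain bonded to each other.

The saddle point and the minima on both sides of it come from optimisations at B3LYP-D3(BJ)/def2-SVP, and every other level we look at is a single point on those structures. Before any energy goes on the board we fix our convention: unless something else is named, an energy here is an electronic energy at B3LYP-D3(BJ)/def2-SVP in the gas phase, and a barrier is counted from the minimum at the reactant end of the path.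

Now the questions. How high is the barrier for moving H6 across? By how much does that number differ when we take these same structures to another level? We go through the levels one by one, beginning with the one nearest in name to the geometry's own.

We leave out the dispersion term, and in electronic energy in the gas phase, the change from B3LYP-D3(BJ)/def2-SVP to B3LYP/def2-SVP//B3LYP-D3(BJ)/def2-SVP moves the barrier, counted from the minimum at the reactant end of the path, by 0.0 kcal/mol, which counts as about the same. Next comes the first of the two triple-zeta levels, where in electronic energy in the gas phase, the change from B3LYP-D3(BJ)/def2-SVP to M06-2X/def2-TZVP//B3LYP-D3(BJ)/def2-SVP moves the barrier, counted from the minimum at the reactant end of the path, by 0.3 kcal/mol, which counts as about the same. For the remaining level, in electronic energy in the gas phase, the change from B3LYP-D3(BJ)/def2-SVP to ωB97M-V/def2-TZVP//B3LYP-D3(BJ)/def2-SVP moves the barrier, counted from the minimum at the reactant end of the path, by 0.6 kcal/mol, which counts as about the same.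

With the shifts on the board, we write the barriers themselves underneath, in the same order of levels: with the saddle point and the minima on both sides kept as optimised at B3LYP-D3(BJ)/def2-SVP, the barrier in electronic energy above the minimum at the reactant end of the path in the gas phase comes to 73.7 kcal/mol at B3LYP-D3(BJ)/def2-SVP, 73.7 kcal/mol at B3LYP/def2-SVP, 74.0 kcal/mol at M06-2X/def2-TZVP and 73.1 kcal/mol at ωB97M-V/def2-TZVP.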